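Which bonds change in the step `CC[C:9](=[O:3])/[CH:6]=[C:7](/C)[O:8][C:5](=O)c1ccncc1>>CC/[C:9]([O:3][C:5](=O)c1ccncc1)=[CH:6]/[C:7](C)=[O:8]`, and what does its barrier come to? The reactant `CC[C:9](=[O:3])/[CH:6]=[C:7](/C)[O:8][C:5](=O)c1ccncc1` has a chain of three carbons, C9, C6 and C7, with an oxygen on each end carbon. C9 bears an ethyl group and is double-bonded to O3 as a ketone carbonyl. C6 bears one hydrogen and is double-bonded to C7. C7 bears a methyl group and O8, and O8 bears the acyl carbon C5. C5 has its own carbonyl oxygen and a pyridine ring. That ring has six members, one of them a nitrogen, and it is joined to the acyl carbon through the ring carbon three bonds from the nitrogen. As drawn, C9 and O8 stand on the same side of the C6-C7 double bond. The step drawn here, read from left to right, is a 1,5-shift of an acyl group between the two oxygens of an enol ester of a 1,3-dicarbonyl compound.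

At the acyl carbon, one bond forms and one breaks: O3-C5 forms and O8-C5 breaks. The other four changes lie in the chain and its two oxygens. C9-C6 rises to a double bond and C6-C7 drops to a single bond. O3-C9 drops to a single bond and C7-O8 rises to a double bond. C5 keeps its carbonyl oxygen and its ring, the ethyl group, the methyl group and the hydrogen on C6 stay on their carbons, and neither structure carries a formal charge. New in the product is the ester link at O3, which bears C5 and C9, and the ketone carbonyl at C7, which also bears the methyl group. C9 now bears the ethyl group, O3 and the double bond to C6, and as drawn O3 and C7 stand on the same side of that double bond.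

In this class one molecule passes through the saddle point; level, geometries and harmonic frequencies: B3LYP-D3(BJ)/def2-SVP; an ideal gas, 298.15 K, 1 atm; barriers count from the reactant at its lowest located minimum. A Gibbs free energy of activation adds to the electronic barrier the changes in zero-point energy, thermal enthalpy and, times minus the temperature, entropy. In electronic energy 14.5 kcal/mol, in free energy 14.9 kcal/mol: this reaction's correction comes to +0.4 kcal/mol. By itself the entropy term is +1.4 kcal/mol: on one molecule's way to the saddle point, translation and nearly all rotation stay as they were. Four in five of 213 counted reactions of the class show a correction from -0.2 kcal/mol to +1.6 kcal/mol, median +0.7 kcal/mol; here it lies inside that range. A margin of 0.9 kcal/mol around the electronic barrier plus 0.7 kcal/mol took in at least four in five of these reactions: keep it for a further reaction. This reaction's own sum, 15.2 kcal/mol, misses the computed 14.9 kcal/mol by 0.3 kcal/mol: inside the margin.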